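`O=[N+]([O-])c1cccc([C:2]2=[CH:8][C@H:3]3O[C@@H:7]2[CH:1]=[CH:4]3)c1`

An aryl group on C2, a single hydrogen on C8, and the bridging oxygen on the neighbouring carbons C3 and C7 are what the drawing places at the reacting atoms: `O=[N+]([O-])c1cccc([C:2]2=[CH:8][C@H:3]3O[C@@H:7]2[CH:1]=[CH:4]3)c1>>O=[N+]([O-])c1cccc([C:2]#[CH:8])c1.o1[cH:3][cH:4][cH:1][cH:7]1`. As drawn, from left to right, this step is a retro-Diels-Alder loss of an alkyne from a 7-oxanorbornadiene to a furan. The reactant is a bicycle with two bridgehead carbons, C3 and C7, each bearing one hydrogen. Three bridges join them: the oxygen atom, the pair C4 and C1, and the pair C2 and C8. Each of the two carbon pairs is drawn with a double bond. The six carbons form a six-membered ring, running C3, C8, C2, C7, C1, C4, and the oxygen spans that ring from C3 to C7, closing two five-membered rings that each hold the oxygen. C4 and C1 each carry one hydrogen. C2 carries a phenyl ring, and on that ring a nitro group stands meta to the point of attachment, with a formal positive charge on its nitrogen and a formal negative charge on one of its oxygens. C7 is the bridgehead bonded to the aryl-bearing C2, and C3 is the bridgehead bonded to C8. Two bonds break: C3-C8 and C7-C2. Both join a bridgehead to the substituted carbon pair. The two carbon-oxygen bonds at C3 and C7 stay in place, and the nitro group and the phenyl ring keep their bonds. C2-C8 rises to a triple bond. C3-C4 rises to a double bond, C1-C7 rises to a double bond, and C4-C1 drops to a single bond. The step gives two molecules: a terminal alkyne with the nitrophenyl ring on C2 and hydrogen on C8, and a five-membered furan ring in which the oxygen is bonded to C3 and C7 and each of the four carbons bears one hydrogen. Both barriers count from the reactant at its lowest located minimum, at B3LYP-D3(BJ)/def2-SVP, with geometries and harmonic frequencies of that level, as an ideal gas at 298.15 K and 1 atm; in this class one molecule passes through the saddle point. From electronic to Gibbs free energy a barrier adds three changes: zero-point energy, thermal enthalpy, and entropy times minus the temperature. The barrier goes from 34.9 kcal/mol in electronic energy to 30.7 kcal/mol in free energy: by -4.2 kcal/mol. The entropy term alone comes to -2.0 kcal/mol: a single molecule keeps its translation and nearly all its rotation on the way to the saddle point. Over 196 counted reactions of the class: a median of -3.8 kcal/mol, -4.4 kcal/mol to -3.0 kcal/mol for four in five; here it lies inside that range. What to try on a further reaction of the class: take off 3.8 kcal/mol, allow a margin of 0.8 kcal/mol; at least four cases in five stayed inside that. 34.9 kcal/mol less 3.8 kcal/mol leaves 31.1 kcal/mol; computed: 30.7 kcal/mol; the gap, 0.4 kcal/mol, lies inside the margin.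

How often such an estimate holds was counted on some computed cases of the class; for further cases it may hold less often.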